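What sits on the reacting atoms in `C[c:6]1[n:3][n:5][cH:8][n:11][n:2]1.C[C:1]#[C:4]Br>>C[C@@:6]12[N:3]=[N:5][C@@H:8]([N:11]=[N:2]1)[C:4](Br)=[C:1]2C`? In the ring, a methyl group sits on C6 and a hydrogen on C8. Each of these carbons stands between two nitrogens: C6 between N2 and N3, C8 between N5 and N11. The alkyne carries a methyl group on C1 and a bromine on C4.

The ring has six atoms, four of them nitrogen.

Two bonds form, C6-C1 and C8-C4. The drawn product shows N2-N11 and N3-N5 as double bonds, and C1-C4 as a double bond in place of the triple bond.

The step drawn here, read from left to right, is a Diels-Alder reaction of an azine with an alkyne.

What would one expect from these structures alone? The forecaster reasoned that the ring was electron-poor and the alkyne only weakly activated, and it judged the height of the barrier from that balance. The forecaster argued that C8 would be the more electron-poor ring carbon, and it expected C8-C4 to change before C6-C1. The forecaster judged the transition state to be central, since the ring should already have changed shape there. It expected no intermediate and no plateau, so the path should run in one stage.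

From here on the calculation speaks, and energies are given in electronic energy at B3LYP-D3(BJ)/def2-SVP in the gas phase and a barrier is counted from the complex of the two partners, unless something else is named. Throughout, by bond order is meant the Wiberg bond order in the IAO basis.

On the climb the bonds to watch are C6-C1 and C8-C4, and 25% into the stretch of the path in which the bonds change, the electronic energy at B3LYP-D3(BJ)/def2-SVP in the gas phase stands at 22.1 kcal/mol above the complex of the two partners; C6-C1 is 2.51 Å long (bond order 0.13), C8-C4 is 2.31 Å long (0.18).

Where does the transition state lie? The transition state comes at 38% of the stretch of the path in which the bonds change. The blind forecast that the transition state would be central does not hold: judged by how far the bond changes have come at the transition state, 28% on average (under 40% early, over 60% late), the transition state is early; the per cent of the stretch says where it lies on the way, which is another measure.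

How high is that saddle? The calculation gives a 26.5 kcal/mol barrier in electronic energy above the complex of the two partners at ωB97M-V/def2-TZVP//B3LYP-D3(BJ)/def2-SVP in the gas phase. The path itself has a 24.0 kcal/mol barrier in electronic energy above the complex of the two partners at B3LYP-D3(BJ)/def2-SVP in the gas phase. The blind forecast of 24.0 kcal/mol for the barrier in electronic energy above the complex of the two partners at B3LYP-D3(BJ)/def2-SVP in the gas phase is exactly the calculated value and counts as a hit.

Do the two new bonds change together or one after the other? The blind forecast that C8-C4 would change before C6-C1 along the path has the numbers leaning in its favour: they put C8-C4 ahead, though not by enough on every measure for a firm call.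

Beyond the saddle, C6-C1 and C8-C4 are again the bonds to read, and 49% into the stretch of the path in which the bonds change, the electronic energy at B3LYP-D3(BJ)/def2-SVP in the gas phase stands at 21.8 kcal/mol above the complex of the two partners; C6-C1 is 2.26 Å long (bond order 0.37), C8-C4 is 1.98 Å long (0.51).

The point at 49% of that stretch is not the path's end: its energy stands 57.2 kcal/mol above the minimum at the product end of the path. The calculation finds a reaction energy that comes to -35.4 kcal/mol in electronic energy between the minima at the two ends of the path at B3LYP-D3(BJ)/def2-SVP in the gas phase.

The blind forecast that the path would run in one stage holds: the path has a single stage.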